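Start with what is drawn. The first partner, `[NH2:2][CH2:1][OH:8]`, is a single carbon, C1, that carries an amino group through N2 and a hydroxyl group through O8; H2 is one of the hydrogens on N2. The second partner, `[H]/[N:9]=[N:5]/N=C`, is a chain in which N9, bearing one hydrogen, is double-bonded to N5, and N5 is joined to a further nitrogen that ends in a methylene group. The products are `C=N` and `C=NN(N)O`.

Reading one side against the other tells which bonds must change. N2-H2 breaks and C1-O8 breaks, which takes both the hydrogen and the hydroxyl group away from the small molecule. H2-N9 forms and O8-N5 forms, so the two pieces land on neighbouring nitrogens of the chain. What remains of the first partner closes up: C1-N2 rises to a double bond. In the chain, N5-N9 drops to a single bond. At the saddle point the reacting atoms H2, N2, C1, O8, N5 and N9 form a ring of six atoms. Written out with labels, the step is `[NH2:2][CH2:1][OH:8].[H]/[N:9]=[N:5]/N=C>>[NH:2]=[CH2:1].C=N[N:5]([NH2:9])[OH:8]`.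

How high is the barrier for such an exchange, and what does the step cost from one side to the other? How does the number depend on the level named beside it? A convention is needed before any energy is quoted: the level is B3LYP-D3(BJ)/def2-SVP in the gas phase and the energies are given in electronic energy, unless something else is named; a barrier is counted from the separated molecules.

The saddle point and the minima on both sides were optimised at that level, and the other levels are single points on those structures. For the climb, keeping the structures of the saddle point and of the minima on both sides as B3LYP-D3(BJ)/def2-SVP gave them, the barrier in electronic energy above the separated molecules in the gas phase is 46.5 kcal/mol at B3LYP-D3(BJ)/def2-SVP, 52.1 kcal/mol at B3LYP/def2-SVP and 63.0 kcal/mol at M06-2X/def2-TZVP. For the energy from one side to the other, the geometry's own level gives a reaction energy in electronic energy between the separate, relaxed molecules of the two sides at B3LYP-D3(BJ)/def2-SVP in the gas phase that comes to 33.4 kcal/mol.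

Next, the same level with its dispersion term left out. Here the calculation finds a reaction energy in electronic energy between the separate, relaxed molecules of the two sides at B3LYP/def2-SVP//B3LYP-D3(BJ)/def2-SVP in the gas phase that comes to 33.8 kcal/mol. As for the barrier, at B3LYP-D3(BJ)/def2-SVP, in electronic energy, the D3(BJ) dispersion term lowers the barrier, counted from the separated molecules, by 5.6 kcal/mol.

One level remains. Its single points yield a reaction energy in electronic energy between the separate, relaxed molecules of the two sides at M06-2X/def2-TZVP//B3LYP-D3(BJ)/def2-SVP in the gas phase that comes to 36.2 kcal/mol. For the barrier, set against B3LYP-D3(BJ)/def2-SVP, M06-2X/def2-TZVP//B3LYP-D3(BJ)/def2-SVP raises the barrier, counted from the separated molecules, by 16.6 kcal/mol, both in electronic energy in the gas phase.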